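`COC(OC)[C@@H:9]1[CH:7]=[CH:6][O:3]1`

Substituents, then. C9 carries the only group other than hydrogen, a dimethoxymethyl group, plus one hydrogen of its own. Next to it, C7 and C6 carry one hydrogen each, and O3 carries nothing at all: it is bonded to C6 and C9 and to no other atom. The two methoxy groups sit on the carbon attached to C9, one atom out from the ring, and none of their atoms has a label.

The step as drawn: `COC(OC)[C@@H:9]1[CH:7]=[CH:6][O:3]1>>COC(OC)/[CH:9]=[CH:7]\[CH:6]=[O:3]`.

The left side is a four-membered ring of one oxygen and three carbons, with one carbon-carbon double bond inside it. C9 is a stereocentre on the left; on the right it is an alkene carbon and the stereocentre is gone. Now walk around the ring and compare each pair of neighbours. O3-C9 breaks, and that is the one bond lost: O3 and C9 have no bond on the right. O3-C6 rises to a double bond. C6 is then an aldehyde carbon with O3 as its oxygen. C6-C7 drops to a single bond. C7-C9 rises to a double bond. No new bond forms between atoms that were unbonded on the left, so the ring opens into a chain of the same atoms, running double, single, double from O3 through to C9. The dimethoxymethyl group stays on C9 with all its own bonds as drawn, and the right side places it on the same side of C7-C9 as C6. No hydrogen changes its carbon. What the drawings leave open is the height of the barrier.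

No structure was relaxed in a solvent: each number there rests on single points at the gas-phase geometries and is set against the gas phase; energies are electronic, at B3LYP-D3(BJ)/def2-SVP, the barrier counted from the minimum at the reactant end of the path; 0.5 kcal/mol or less counts as about the same. The calculation gives this ring opening a barrier of 28.2 kcal/mol in the gas phase. For acetonitrile, the conductor-like model lowers the barrier by 0.5 kcal/mol; SMD lowers it by 0.4 kcal/mol: both count as about the same as in the gas phase. For toluene, the conductor-like model lowers the barrier by 0.2 kcal/mol; SMD lowers it by 0.2 kcal/mol: both count as about the same as in the gas phase. In the conductor-like model the barrier comes out about the same in acetonitrile and in toluene: 0.3 kcal/mol apart. The charges are IAO charges. The labelled atoms are O3, C6, C7 and C9, the atoms of the reactant's ring as drawn, and at them O3-C9 breaks, O3-C6 rises to a double bond, C7-C9 rises to a double bond and C6-C7 drops to a single bond. Signs aside, the labelled atoms bear 0.18 e more charge at the transition state than at the reactant end of the path. In every 100 steps computed alike whose labelled atoms bear over 0.10 e more charge, signs aside, at the transition state, acetonitrile in the conductor-like model lowers the barrier in 64, raises it in 15 and leaves it about the same in 21: this step belongs to the 21 with about the same barrier; in SMD acetonitrile leaves this step's barrier about the same.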